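`C[N+:5](C)([C@@H:4](c1ccoc1)[CH:2]=[CH2:7])[O-:1]`

Two methyl groups, the negatively charged oxygen O1 and the carbon C4 are bonded to the positively charged nitrogen N5 on the left side of `C[N+:5](C)([C@@H:4](c1ccoc1)[CH:2]=[CH2:7])[O-:1]>>C[N:5](C)[O:1][CH2:7]/[CH:2]=[CH:4]\c1ccoc1`. The step drawn here, read from left to right, is a [2,3]-Meisenheimer rearrangement of an allylic amine oxide. Besides N5, the stereocentre C4 bears one hydrogen, a furan ring joined through its beta carbon, and a vinyl group made up of C2 and the methylene end C7. O1 and C7 are the two ends of the reacting chain, which runs from O1 through N5, C4 and C2 to C7. The product is an uncharged molecule in which N5 is bonded to two methyl groups and O1, with neither formal charge left. C7-O1 forms, joining the oxygen to the methylene end, and C4-N5 breaks. C2-C4 rises to a double bond, and C7-C2 drops to a single bond. In the product, C4 bears the furan ring and one hydrogen and is no longer a stereocentre. The new double bond is drawn with Z geometry, with C7 and the furan ring on the same side. The comparison is of electronic energies in the gas phase; both levels are run on one set of geometries, from B3LYP-D3(BJ)/def2-SVP; by reaction energy is meant the difference between the reactant and the product, each at its lowest located minimum. This step's reaction energy is -17.2 kcal/mol at B3LYP-D3(BJ)/def2-SVP and -14.0 kcal/mol at B3LYP-D3(BJ)/def2-TZVP; the shift is +3.2 kcal/mol. Within the class, over 91 counted steps, the shift has its median at +3.5 kcal/mol; +2.6 kcal/mol to +4.5 kcal/mol holds eight of ten; among those counted, this step lies inside that span. For a further step of this class, add 3.5 kcal/mol to its reaction energy at B3LYP-D3(BJ)/def2-SVP to estimate the one at B3LYP-D3(BJ)/def2-TZVP, give or take 1.0 kcal/mol, as far as that span reaches from the median; that margin is on the change of level alone. Worked on this step, -17.2 kcal/mol plus 3.5 kcal/mol makes -13.7 kcal/mol; the value computed at B3LYP-D3(BJ)/def2-TZVP is -14.0 kcal/mol, 0.3 kcal/mol away, inside the margin; if the 3.5 kcal/mol is left out, the gap comes to 3.2 kcal/mol.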